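`C[C:5](C)([C:7](N)=O)[CH2:3]N`

C7-H3 has to form. C3-H3 and C5-C7 have to break. All the labels stand in the reaction as drawn: `C[C:5](C)([C:7](N)=O)[CH2:3]N>>C[C:5](C)=[CH:3]N.N[CH:7]=O`. Sorted by what happens to the bonds, this step stands with steps that start from one molecule, from two public data sets, recomputed alike, in which likewise a carbon-hydrogen bond forms, a carbon-carbon bond breaks, a carbon-hydrogen bond breaks and a carbon-carbon single bond becomes a double bond. The class takes in which changing bonds share an atom and leaves out all else in a structure; in size the members go up to 10 non-hydrogen atoms. What are you looking at? The reactant `C[C:5](C)([CH2:3]N)[C:7](N)=O` is one molecule, and three of its carbons carry the story. C5 is a quaternary carbon: it bears two methyl groups and is joined to both C3 and C7. C7 is the carbonyl carbon of a primary amide, with its oxygen and its amino group. C3 is a methylene carbon with an amino group of its own, and H3 is one of its two hydrogens. And the saddle point? There the reacting atoms C3, H3, C7 and C5 form a ring of four atoms. What comes out? You get two molecules. One is the enamine `C[C:5](C)=[CH:3]N`: C5-C3 rises to a double bond, and C3 now bears one hydrogen beside its amino group. The other is formamide, `N[CH:7]=O`, where C7 now bears the former H3 in the place of C5. Gas phase, electronic energies, barriers from the minimum at the reactant end of the path; the geometries come from B3LYP-D3(BJ)/def2-SVP. -0.3 kcal/mol: by so much this step's barrier moves from B3LYP/def2-SVP, 78.3 kcal/mol, to B3LYP-D3(BJ)/def2-SVP, 78.0 kcal/mol. Over 309 steps of the class, computed alike, that change has a median of -0.2 kcal/mol; its middle eight tenths run from -0.6 kcal/mol to +0.3 kcal/mol: this step lies inside that span. In the median the class hardly moves, by -0.2 kcal/mol: what matters is the allowance; what carries over to a next step computed alike is the barrier at B3LYP/def2-SVP plus the class's median, with an allowance of 0.5 kcal/mol, as an estimate of the barrier at B3LYP-D3(BJ)/def2-SVP: eight of ten or more of the counted steps lay inside. This step's own barriers, 78.3 kcal/mol at B3LYP/def2-SVP and 78.0 kcal/mol at B3LYP-D3(BJ)/def2-SVP, differ by 0.3 kcal/mol; adding the median gives 78.1 kcal/mol and leaves 0.1 kcal/mol: within the allowance. This step is itself among the 309 steps counted.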